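Bonds to make, read off `CC[C:5]#[N+:1][CH2-:6].CS[C:9]#[C:4]C>>CC[C:5]1=[N:1][CH2:6][C:4](C)=[C:9]1SC`: C5-C9 and C6-C4, and the drawing breaks none. The step drawn here, read from left to right, is a 1,3-dipolar cycloaddition of a nitrile ylide to an alkyne. The nitrile ylide `[CH2-:6][N+:1]#[C:5]CC` is a chain of three reacting atoms: C6 is a methylene end with two hydrogens and the formal negative charge, N1 carries the formal positive charge and a triple bond to C5, and C5 bears an ethyl group. The alkyne `C[C:4]#[C:9]SC` has its triple bond between C9 and C4. C9 bears a methylsulfanyl group, C4 a methyl group, and neither alkyne carbon has a hydrogen. The pairing as drawn: the ethyl-bearing C5 with the sulfur-bearing C9, and the methylene C6 with the methyl-bearing C4. In the product `CC[C:5]1=[N:1][CH2:6][C:4](C)=[C:9]1SC` the two new bonds close a five-membered ring and the formal charges are gone: N1 has a double bond to C5, C9-C4 is a double bond, and C6 is a ring methylene between N1 and C4. Counted from the separated molecules: electronic energies, gas phase, geometries from B3LYP-D3(BJ)/def2-SVP throughout. Between B3LYP-D3(BJ)/def2-SVP and B3LYP-D3(BJ)/def2-TZVP this step's barrier moves by +1.6 kcal/mol: from 4.1 kcal/mol to 5.7 kcal/mol. The median move among 415 steps of its class computed alike is +1.6 kcal/mol; eight of ten of those steps lie between +1.3 kcal/mol and +2.2 kcal/mol: this step lies inside that span. The B3LYP-D3(BJ)/def2-TZVP barrier of a next step computed alike is estimated from its B3LYP-D3(BJ)/def2-SVP barrier by adding the class's median, and 0.6 kcal/mol is the allowance: for eight of ten or more of the counted steps the allowance was enough. With nothing added this step's barriers at B3LYP-D3(BJ)/def2-SVP and at B3LYP-D3(BJ)/def2-TZVP lie 1.6 kcal/mol apart; the sum with the median is 5.7 kcal/mol, 0.0 kcal/mol the distance left: within the allowance. This step is one of the 415 steps counted.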